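On the triple bond of `CC(=O)[C:3]#[C:5]C(F)(F)F`, the reacting atoms are C3 and C5, and neither carries a hydrogen: an acetyl group sits on C3, its carbonyl carbon joined straight to that alkyne carbon, and a trifluoromethyl group sits on C5. The other molecule, `[Cl:6][C:7][Cl:9]`, is dichlorocarbene, a neutral carbon C7 drawn with only two bonds, one to Cl6 and one to Cl9, and with no hydrogen on it. The whole step as drawn is `[Cl:6][C:7][Cl:9].CC(=O)[C:3]#[C:5]C(F)(F)F>>CC(=O)[C:3]1=[C:5](C(F)(F)F)[C@:7]1([Cl:6])[Cl:9]`. The step drawn here, read from left to right, is an addition of a singlet carbene to an alkyne (a cyclopropene forms).

Two molecules stand on the left and one stands on the right, `CC(=O)[C:3]1=[C:5](C(F)(F)F)[C:7]1([Cl:6])[Cl:9]`, and every atom of the two reactants is found in it, with no by-product drawn. Two bonds form, and both start from the carbene carbon: C7-C3 is a new bond and C7-C5 is a new bond. C7 is drawn with four bonds on the product side. No bond is drawn as gone outright, but the triple bond between the two alkyne carbons is drawn as a double bond in the product. Both new bonds end on one carbon, so the two different ends of the alkyne lead to a single drawn constitution. The product holds one ring, and that ring has three members, all of them carbon.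

Energies, geometries and harmonic frequencies alike come from B3LYP-D3(BJ)/def2-SVP, gas phase; both reaction energies are taken between the separate, relaxed molecules of the two sides, the reactant side's energy being taken off the product side's; the class is one in which two molecules become one. This step has an electronic reaction energy of -71.4 kcal/mol; with zero-point energy it stands at -68.0 kcal/mol: a correction of +3.4 kcal/mol. Every vibration keeps some energy even at absolute zero, its zero-point energy; one molecule made from two has more vibrations than the two had together. Across all classes, over 22,029 computed steps in which two molecules become one (none larger than 28 non-hydrogen atoms), the corrections have their median at +4.5 kcal/mol; +3.4 kcal/mol to +5.6 kcal/mol holds four in five; a step of an unknown class can go by this: add 4.5 kcal/mol to its electronic reaction energy, give or take 1.1 kcal/mol. That margin comes from the classes counted, most of them cycloadditions, and holds less often outside them. Among 239 counted steps of this class the median correction is +3.7 kcal/mol; +3.4 kcal/mol to +3.9 kcal/mol holds four in five; this step's own correction lies at the lower end of that range. With the class known, add 3.7 kcal/mol to a further step's electronic reaction energy to get the one with zero-point energy, with a margin of 0.3 kcal/mol, as far as that range reaches from the median; neither margin says how accurate a reaction energy is at this level: each measures the spread of the correction. Worked on this step, the rule by the count of molecules gives -66.9 kcal/mol; computed: -68.0 kcal/mol; 1.1 kcal/mol apart, inside the count's margin of 1.1 kcal/mol. The class's rule, worked likewise: -71.4 kcal/mol plus 3.7 kcal/mol gives -67.7 kcal/mol, 0.3 kcal/mol from the computed -68.0 kcal/mol, inside the class's margin of 0.3 kcal/mol; the nearer estimate is the class's.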